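Bonds to make, bonds to break: you start there, with the step drawn in front of you, `C/[C:3](=[N:7]/O)[O:5][CH:8]=O>>C[C:3]([N:7](O)[CH:8]=O)=[O:5]`. Sorted by what happens to the bonds, this step stands with steps that start from one molecule, from two public data sets, recomputed alike, in which likewise a carbon-nitrogen bond forms, a carbon-oxygen bond breaks, a carbon-oxygen single bond becomes a double bond and a carbon-nitrogen double bond becomes a single bond. Of a structure only the changing bonds, and which of them have an atom in common, decide on membership; 9 non-hydrogen atoms is the largest member's size.

Which bonds are they here? N7-C8 forms and C8-O5 breaks. C3-O5 rises to a double bond, and N7-C3 drops to a single bond. Now look at what you start from, `C/[C:3](=[N:7]/O)[O:5][CH:8]=O`. What does C3 carry? A methyl group, a double bond to N7 and a single bond to O5. N7 also bears a hydroxyl group. And O5? It links C3 to C8, which is a formyl carbon with its hydrogen and a doubly bonded oxygen of its own. Where do these four atoms meet? At the saddle point, C3, O5, C8 and N7 form a ring of four atoms, the reacting atoms of the step. What is new in `C[C:3](=[O:5])[N:7](O)[CH:8]=O`? The formyl group sits on N7, which bears C3, C8 and its hydroxyl group through single bonds, and C3 bears O5 as a carbonyl oxygen beside its methyl group and N7.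

Gas phase, electronic energies, barriers from the minimum at the reactant end of the path; the geometries come from B3LYP-D3(BJ)/def2-SVP. +0.1 kcal/mol: by so much this step's barrier moves from B3LYP-D3(BJ)/def2-SVP, 47.5 kcal/mol, to ωB97M-V/def2-TZVP, 47.6 kcal/mol. Over 50 steps of the class, computed alike, that change has a median of +1.5 kcal/mol; its middle eight tenths run from +0.1 kcal/mol to +4.7 kcal/mol: this step lies at the lower edge of that span. The class's median move, +1.5 kcal/mol, is smaller than the allowance, so it is the allowance that counts; take the barrier at B3LYP-D3(BJ)/def2-SVP of a next step computed alike and add the median of its class; the barrier at ωB97M-V/def2-TZVP should lie within 3.2 kcal/mol of that: it held in eight of ten or more of these steps. This step's own barriers, 47.5 kcal/mol at B3LYP-D3(BJ)/def2-SVP and 47.6 kcal/mol at ωB97M-V/def2-TZVP, differ by 0.1 kcal/mol; adding the median gives 49.0 kcal/mol and leaves 1.4 kcal/mol: within the allowance; here the barrier at B3LYP-D3(BJ)/def2-SVP taken as it is lies nearer than the sum. This step is itself among the 50 steps counted.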